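Groups at the reacting atoms, read off `C/C(c1ccncc1)=[C:9]1/[CH2:6][C:1](=O)[O:4]1>>CC(c1ccncc1)=[C:9]=[CH2:6].O=[C:1]=[O:4]`: C9 bears an exocyclic double bond to a carbon that carries a methyl group and a pyridine ring, attached through the ring carbon opposite the nitrogen; C6 is a methylene carbon with two hydrogens; C1 bears the carbonyl oxygen; O4 is the ring oxygen, bonded to C1 and C9. The step drawn here, read from left to right, is a loss of carbon dioxide from a 4-alkylidene beta-lactone to an allene. In `C/C(=[C:9]1/[CH2:6][C:1](=O)[O:4]1)c1ccncc1` these four atoms make a four-membered ring, with C6 between C9 and C1. Two ring bonds break, C6-C1 and O4-C9, and they stand opposite each other in that ring. C6-C9 rises to a double bond. C1-O4 rises to a double bond. One product is the allene `[CH2:6]=[C:9]=C(C)c1ccncc1`, where C9 has two double bonds, one to C6, now a terminal methylene, and one to the carbon with the methyl group and the pyridine ring. The other is `O=[C:1]=[O:4]`, with C1 doubly bonded to O4 and to the former carbonyl oxygen. Counted from the reactant at its lowest located minimum: electronic energies, gas phase, geometries from B3LYP-D3(BJ)/def2-SVP throughout. The barrier of this step: 52.8 kcal/mol at M06-2X/def2-TZVP; 51.5 kcal/mol at ωB97M-V/def2-TZVP; the move, -1.3 kcal/mol. The 60 steps of its class computed alike show -1.1 kcal/mol in the median for that change, eight of ten between -1.4 kcal/mol and -0.7 kcal/mol: this step lies inside that span. For a next step computed alike expect the barrier at ωB97M-V/def2-TZVP within 0.4 kcal/mol of its barrier at M06-2X/def2-TZVP plus the class's median: of the steps counted, eight of ten or more bear that out. 1.3 kcal/mol is this step's miss with nothing added, 0.2 kcal/mol its miss with the median added (52.8 kcal/mol gives 51.7 kcal/mol, against 51.5 kcal/mol at ωB97M-V/def2-TZVP); the second is within the allowance. This step belongs to the 60 steps counted.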